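A: Two bonds have to break in `CC(=O)[C@@]1(C)C[C@H:1]2[CH:6]=[N:2][C@@H:4]1[N:8]=[N:3]2>>CC(=O)[C@@]1(C)C[CH:1]=[CH:6][N:2]=[CH:4]1.[N:3]#[N:8]`: C1-N3 and N8-C4. No bond forms between atoms that were unbonded.

B: What do those two bonds hold together?

A: C1 and C4 are the bridgeheads of the bicycle. One bridge between them is N3 and N8, joined by a double bond. A second runs through C6 and N2. The third runs through the methylene and the carbon with the methyl and acetyl groups.

B: And the bonds that only change their order?

A: C1-C6 rises to a double bond, C4-N2 rises to a double bond, N2-C6 drops to a single bond, and N3-N8 rises to a triple bond.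

B: So what is left at the end?

A: The bridge leaves as `N#N`, and the rest is `CC(=O)[C@]1(C)C=NC=CC1`. That ring has six atoms, and its carbon with the methyl and acetyl groups keeps both.

B: What do we call the step?

A: The step drawn here, read from left to right, is a retro-Diels-Alder loss of dinitrogen from the bicyclic adduct of an azine and an alkene.

B: How high is its saddle point, from what zero is that height counted, and how far does the number move with the level?

A: Unless something else is named, an energy here is an electronic energy at ωB97M-V/def2-TZVP on geometries from B3LYP-D3(BJ)/def2-SVP in the gas phase, and a barrier is counted from the reactant at its lowest located minimum. In the calculation the step carries a barrier of 11.4 kcal/mol in electronic energy above the reactant at its lowest located minimum at ωB97M-V/def2-TZVP//B3LYP-D3(BJ)/def2-SVP in the gas phase.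

B: One molecule goes in, so the count starts from that one molecule. Is there a second starting point?

A: Yes: the calculation finds a barrier of 11.4 kcal/mol in electronic energy above the minimum at the reactant end of the path at ωB97M-V/def2-TZVP//B3LYP-D3(BJ)/def2-SVP in the gas phase.

B: Now hold the geometries fixed. What do other levels give for the same saddle point?

A: With the saddle point and the minima on both sides kept as optimised at B3LYP-D3(BJ)/def2-SVP, the barrier in electronic energy above the reactant at its lowest located minimum in the gas phase comes to 7.9 kcal/mol at B3LYP-D3(BJ)/def2-SVP, 6.5 kcal/mol at B3LYP-D3(BJ)/def2-TZVP, 10.6 kcal/mol at PBE0-D3(BJ)/def2-TZVP, 11.8 kcal/mol at ωB97X-D/6-311+G(d,p) and 11.4 kcal/mol at ωB97M-V/def2-TZVP.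

B: Set each against the geometry's own level. Begin with the same functional on the other basis set.

A: In electronic energy in the gas phase, the change from B3LYP-D3(BJ)/def2-SVP to B3LYP-D3(BJ)/def2-TZVP//B3LYP-D3(BJ)/def2-SVP lowers the barrier, counted from the reactant at its lowest located minimum, by 1.4 kcal/mol.

B: And the next functional in that row?

A: In electronic energy in the gas phase, the change from B3LYP-D3(BJ)/def2-SVP to PBE0-D3(BJ)/def2-TZVP//B3LYP-D3(BJ)/def2-SVP raises the barrier, counted from the reactant at its lowest located minimum, by 2.8 kcal/mol.

B: The remaining shift?

A: In electronic energy in the gas phase, the change from B3LYP-D3(BJ)/def2-SVP to ωB97X-D/6-311+G(d,p)//B3LYP-D3(BJ)/def2-SVP raises the barrier, counted from the reactant at its lowest located minimum, by 3.9 kcal/mol.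

B: Where does the step lead?

A: The step has a reaction energy in electronic energy between the minima at the two ends of the path at B3LYP-D3(BJ)/def2-SVP in the gas phase that comes to -32.2 kcal/mol. The path has a reaction energy in electronic energy between the minima at the two ends of the path at ωB97M-V/def2-TZVP//B3LYP-D3(BJ)/def2-SVP in the gas phase that comes to -34.4 kcal/mol.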